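In the step `C[C@@H:4]1[CH:8]=[C:6](c2ccc(F)cc2)[CH2:1][N:9]=[N:2]1>>C/[CH:4]=[CH:8]\[C:6](c1ccc(F)cc1)=[CH2:1].[N:9]#[N:2]`, the reacting atoms carry two groups: a methyl group on C4 and a para-fluorophenyl group on C6. As drawn, from left to right, this step is a retro-Diels-Alder loss of dinitrogen from a 3,6-dihydropyridazine to a diene. The reactant `C[C@@H:4]1[CH:8]=[C:6](c2ccc(F)cc2)[CH2:1][N:9]=[N:2]1` is a six-membered ring of four carbons and two nitrogens, in the sequence C4, C8, C6, C1, N9, N2. The two nitrogens are neighbours, joined by the N9-N2 double bond, and the ring's second double bond is C8-C6. As drawn, C4 is the one stereocentre of the reactant: it bears the methyl group, one hydrogen, N2 and C8. C8 bears one hydrogen, and C6 bears the para-fluorophenyl group and no hydrogen. C1 is a methylene group that links C6 to N9. Neither nitrogen bears anything beyond its two ring bonds.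

Two bonds break, C4-N2 and C1-N9, and these are the two single bonds that tie the nitrogen pair to the carbon framework. The ring is then open, and C4, C8, C6 and C1 stand as a chain of four carbons. The other four changes are changes of bond order. N9-N2 rises to a triple bond, and the pair leaves as dinitrogen, `N#N`. C8-C6 drops to a single bond, while C4-C8 and C6-C1 each rise to a double bond. The diene `[CH2:1]=[C:6](/[CH:8]=[CH:4]\C)c1ccc(F)cc1` is new in these two double bonds: C4 now bears the methyl group and one hydrogen, the methyl group and C6 stand on the same side of C4-C8 as drawn, and C1 is a terminal methylene group on C6, which keeps the para-fluorophenyl group.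

Counted from the reactant at its lowest located minimum: electronic energies, gas phase, geometries from B3LYP-D3(BJ)/def2-SVP throughout. At M06-2X/def2-TZVP this step's barrier is 17.1 kcal/mol, at ωB97M-V/def2-TZVP 18.2 kcal/mol: a move by +1.1 kcal/mol. In its class, 326 steps computed alike, the same change comes to +1.1 kcal/mol in the median and to between +0.9 kcal/mol and +1.5 kcal/mol in eight of ten: this step lies inside that span. For a next step of this class computed alike: add the class's median to the barrier at M06-2X/def2-TZVP and allow for 0.4 kcal/mol: so near the sum came to the barrier at ωB97M-V/def2-TZVP in eight of ten or more of these steps. Held against this step: the sum, 18.2 kcal/mol, lies 0.0 kcal/mol from the barrier at ωB97M-V/def2-TZVP, 18.2 kcal/mol: inside the allowance.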